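`COC(OC)[C:1]#[C:9][C:4]1([O:8][S:5]C)CCC1`

The alkyne carbon C1 carries a dimethoxymethyl group. The other alkyne carbon, C9, is joined to C4, a member of a four-membered carbon ring. C4 also bears O8, and O8 is bonded to S5, which carries a methyl group. The reaction as drawn is `COC(OC)[C:1]#[C:9][C:4]1([O:8][S:5]C)CCC1>>COC(OC)[C:1](=[C:9]=[C:4]1CCC1)[S@:5](C)=[O:8]`. The step drawn here, read from left to right, is a [2,3]-sigmatropic rearrangement of a propargylic sulfenate to an allenyl sulfoxide. Reading the two sides of the drawing, C1-S5 forms and C4-O8 breaks. C9-C4 rises to a double bond, and O8-S5 rises to a double bond. C1-C9 is drawn triple on the left and double on the right. The product therefore holds C1, C9 and C4 as an allene, with C4 still in the four-membered ring, and the sulfoxide sulfur S5 stands on C1. At the saddle point the reacting atoms C1, C9, C4, O8 and S5 form a ring of five atoms.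

The saddle point and the minima on both sides were optimised at B3LYP-D3(BJ)/def2-SVP in the gas phase, and every other level here is a single point on those structures. How high is the barrier, and how far does the number differ from level to level? The level is B3LYP-D3(BJ)/def2-SVP in the gas phase, the energies are given in electronic energy and a barrier is counted from the reactant at its lowest located minimum, unless something else is named. The calculation gives a barrier of 19.9 kcal/mol at B3LYP-D3(BJ)/def2-SVP in the gas phase, in electronic energy, above the reactant at its lowest located minimum. The first single point, with the same basis set, yields a barrier of 22.0 kcal/mol at B3LYP/def2-SVP//B3LYP-D3(BJ)/def2-SVP in the gas phase, in electronic energy, above the reactant at its lowest located minimum. A change of basis set brings a barrier of 18.3 kcal/mol at B3LYP-D3(BJ)/6-31G(d)//B3LYP-D3(BJ)/def2-SVP in the gas phase, in electronic energy, above the reactant at its lowest located minimum. A change of functional, on the original basis set, brings a barrier of 18.3 kcal/mol at PBE0-D3(BJ)/def2-SVP//B3LYP-D3(BJ)/def2-SVP in the gas phase, in electronic energy, above the reactant at its lowest located minimum.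

What energy separates the two minima? The step carries a reaction energy of 7.6 kcal/mol at B3LYP-D3(BJ)/def2-SVP in the gas phase, in electronic energy, between the reactant and the product, each at its lowest located minimum. The first single point yields a reaction energy of 8.6 kcal/mol at B3LYP/def2-SVP//B3LYP-D3(BJ)/def2-SVP in the gas phase, in electronic energy, between the reactant and the product, each at its lowest located minimum. The change of basis set brings a reaction energy of 4.6 kcal/mol at B3LYP-D3(BJ)/6-31G(d)//B3LYP-D3(BJ)/def2-SVP in the gas phase, in electronic energy, between the reactant and the product, each at its lowest located minimum. The change of functional brings a reaction energy of 6.2 kcal/mol at PBE0-D3(BJ)/def2-SVP//B3LYP-D3(BJ)/def2-SVP in the gas phase, in electronic energy, between the reactant and the product, each at its lowest located minimum.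

How large is each shift of the barrier, and in which direction does it run? Set against B3LYP-D3(BJ)/def2-SVP, B3LYP/def2-SVP//B3LYP-D3(BJ)/def2-SVP raises the barrier, counted from the reactant at its lowest located minimum, by 2.1 kcal/mol; both barriers are in electronic energy in the gas phase. Next, set against B3LYP-D3(BJ)/def2-SVP, B3LYP-D3(BJ)/6-31G(d)//B3LYP-D3(BJ)/def2-SVP lowers the barrier, counted from the reactant at its lowest located minimum, by 1.6 kcal/mol; both barriers are in electronic energy in the gas phase. Finally, set against B3LYP-D3(BJ)/def2-SVP, PBE0-D3(BJ)/def2-SVP//B3LYP-D3(BJ)/def2-SVP lowers the barrier, counted from the reactant at its lowest located minimum, by 1.6 kcal/mol; both barriers are in electronic energy in the gas phase. By experiment this kind of rearrangement runs downhill, even where a calculation makes it uphill: in solution, propargylic sulfenates as a rule turn wholly into the allenyl sulfoxides.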